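On seeing `[O:2]=[CH:5][O:9][CH:6]1C[CH2:3]1` drawn beside `[CH:6]1=[CH:3]C1` and `[O:9]=[CH:5][OH:2]`, the forecaster pictured a cyclic elimination in which the electrons would move around a ring of six atoms in one sweep. The drawn structures fix what has to happen. The formyl oxygen O2 takes up H3, so that O2-H3 forms. The ring carbon gives up that hydrogen, so that C3-H3 breaks. The ester oxygen leaves the ring, so that O9-C6 breaks. In the labelled form the step is `C1[CH2:3][CH:6]1[O:9][CH:5]=[O:2]>>C1[CH:3]=[CH:6]1.[OH:2][CH:5]=[O:9]`.

The forecaster reasoned that a hydrogen on a three-membered ring would be held more tightly than one on an ordinary alkyl carbon. It reasoned further that a double bond forced into so small a ring would be costly already at the transition state. The barrier was therefore expected to exceed that of an ordinary ester elimination of this kind, and the step was expected to run against a considerable rise in energy. From that the forecaster inferred that the transition state should look like the products. The hydrogen should by then belong mainly to O2, and its distance to the ring carbon should be stretched beyond that of a normal bond. The new bond to oxygen was expected to be only somewhat longer than in the finished acid.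

The geometry of the saddle point comes before the energies. According to the calculation, the path has a single stage. The reacting atoms form a ring of six atoms at the transition state, and the calculation gives there lengths of 1.15 Å for O2-H3 and 1.48 Å for C3-H3 and 1.98 Å for O9-C6 at the transition state. For reference, the calculation gives a C3-H3 distance of 1.09 Å at the reactant end of the path and an O9-C6 distance of 1.42 Å. The finished acid shows an O2-H3 distance of 0.98 Å at the product end of the path.

How far each bond has changed is a matter of bond orders, and by bond order is meant the Wiberg bond order in the IAO basis, by charge the IAO charge, at B3LYP-D3(BJ)/def2-SVP. By this count, the three forming and breaking bonds have made 65% of their change in bond order on average at the transition state. For the two bonds to the migrating hydrogen the calculation finds that at the transition state, C3-H3 and O2-H3 are about equally far along. For the two breaking bonds, the bond order of C3-H3 at the transition state, 0.33, and that of O9-C6, 0.34, are about the same. The bond within the ring is also affected: the calculation gives a bond order of 1.39 for C6-C3 at the transition state. The migrating hydrogen carries a charge of 0.16 e on H3 at the reactant end of the path and a charge of 0.30 e on H3 at the transition state.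

The energies need a convention: unless something else is named, an energy here is an electronic energy at ωB97M-V/def2-TZVP on geometries from B3LYP-D3(BJ)/def2-SVP in the gas phase, and a barrier is counted from the minimum at the reactant end of the path. For the step as a whole the calculation gives a reaction energy of 34.6 kcal/mol in electronic energy between the minima at the two ends of the path at ωB97M-V/def2-TZVP//B3LYP-D3(BJ)/def2-SVP in the gas phase. As for the height of the saddle point, the same saddle point gives a barrier in electronic energy above the minimum at the reactant end of the path in the gas phase of 58.3 kcal/mol at B3LYP-D3(BJ)/def2-SVP, 63.1 kcal/mol at M06-2X/def2-TZVP and 61.4 kcal/mol at ωB97M-V/def2-TZVP.

The four guesses can now be taken in turn. On the barrier, the blind forecast of 58.0 kcal/mol for the barrier in electronic energy above the minimum at the reactant end of the path at ωB97M-V/def2-TZVP//B3LYP-D3(BJ)/def2-SVP in the gas phase came out 3.4 kcal/mol too low. On the position of the saddle point along the path, the blind forecast that the transition state would be late holds: the transition state is late. On the forming bond, the blind forecast of 1.15 Å for O2-H3 at the transition state came out exactly right, which counts as a hit. On the breaking bond to hydrogen, the forecast of 1.45 Å for C3-H3 came out 0.03 Å too short, which counts as a hit.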